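A: Two structures to start from: `C[Si:4](C)(C)[O:7]/[CH:6]=[CH:5]\[CH:9]=[N:3]\C1CC1>>C[Si:4](C)(C)[N:3](C1CC1)/[CH:9]=[CH:5]\[CH:6]=[O:7]`. The forecaster thought that the silyl group could reach across from O7 to N3 in a single move.

B: What must change, as drawn?

A: O7-Si4 breaks and N3-Si4 forms. C6-O7 rises to a double bond, and C9-C5 rises to a double bond. N3-C9 drops to a single bond, and C5-C6 drops to a single bond. The cyclopropyl ring stays on N3 throughout.

B: Name the step.

A: The step drawn here, read from left to right, is a 1,5-shift of a silyl group from oxygen to nitrogen.

B: What should the transition state look like, then?

A: The forecaster pictured one transition state with silicon bound to O7 and N3 at once. Oxygen was thought to hold silicon more tightly than nitrogen. The forecaster reasoned that the bond to O7 would be loosened only in part once the bond to N3 had largely formed.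

B: And the two distances?

A: Both were expected to stand beyond normal single-bond lengths and close to each other. The forming bond to N3 was expected to be slightly the longer of the two.

B: How high should the climb be?

A: The forecaster argued that the conjugated chain would spread charge during the transfer. That should keep the climb in the range of cyclic silyl migrations rather than that of bond homolysis.

B: Where on the path should the transition state sit?

A: Bond making and breaking should be nearly balanced. A stronger carbonyl gained should offset a weaker silicon-nitrogen bond. The forecaster concluded that the transition state would sit near the middle of the path.

B: Now the calculation. Take the breaking bond.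

A: The calculation opens with O7-Si4 measuring 1.71 Å at the reactant end of the path, and next comes O7-Si4 measuring 1.92 Å at the transition state. The forecast of 2.05 Å for O7-Si4 is 0.13 Å longer than the calculated value and counts as a hit.

B: And the forming bond?

A: The optimised structure has N3-Si4 measuring 2.03 Å. The forecast of 2.15 Å for N3-Si4 is 0.12 Å longer than the calculated value and counts as a hit. The path ends with N3-Si4 measuring 1.84 Å at the product end of the path.

B: How high is the climb?

A: Unless something else is named, an energy here is an electronic energy with zero-point energy at PBE0-D3(BJ)/def2-SVP on geometries from B3LYP-D3(BJ)/def2-SVP in the gas phase, and a barrier is counted from the reactant at its lowest located minimum. On that footing the step has a 13.2 kcal/mol barrier in electronic energy with zero-point energy above the reactant at its lowest located minimum at PBE0-D3(BJ)/def2-SVP//B3LYP-D3(BJ)/def2-SVP in the gas phase. The blind forecast of 22.0 kcal/mol for the barrier in electronic energy with zero-point energy above the reactant at its lowest located minimum at PBE0-D3(BJ)/def2-SVP//B3LYP-D3(BJ)/def2-SVP in the gas phase lies 8.8 kcal/mol over the calculated value.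

B: Now the transition state itself.

A: Bond orders are Wiberg bond orders in the IAO basis and charges are IAO charges, at B3LYP-D3(BJ)/def2-SVP. The two bonds to silicon carry a bond order of 0.50 for N3-Si4 at the transition state and a bond order of 0.45 for O7-Si4.

B: And along the chain?

A: The nitrogen end shows a bond order of 1.56 for N3-C9 and a bond order of 1.30 for C9-C5. The oxygen end shows a bond order of 1.45 for C5-C6 and a bond order of 1.38 for C6-O7.

B: What do the atoms around silicon carry?

A: Oxygen has -0.53 e on O7 at the reactant end of the path and -0.48 e on O7 at the transition state. Silicon has 1.29 e on Si4 at the reactant end of the path and 1.20 e on Si4 at the transition state.

B: How far has each bond to silicon come?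

A: N3-Si4 has made 66% of its change in bond order, and O7-Si4 has made 40% of its change in bond order. N3-Si4 is further along than O7-Si4 at the transition state. On average the two forming and breaking bonds stand at 53% of their change in bond order at the transition state, with a synchronicity of 0.75 at the transition state. The blind forecast that the transition state would be central holds: the transition state is central.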